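`C[c:8]1[nH][c:7](N)[n:4][n:5]1`

A: At the saddle point the reacting atoms C7 and C8 form a ring of three atoms with the bridging nitrogen, and C7 and C8 are two of its corners. That is where I want to begin.

B: Show me the step as drawn.

A: The reactant is `C[c:8]1[nH][c:7](N)[n:4][n:5]1`, a five-membered ring holding three nitrogens and two carbons. C8 bears the methyl group, C7 the amino group, and a ring nitrogen with its hydrogen lies between them. On the other side of the ring, C7 is joined to N4, N4 to N5, and N5 to C8.

B: And the product?

A: `C[C:8]12N[C:7]1(N)[N:4]=[N:5]2`. C7-C8 forms across the ring. C7-N4 drops to a single bond, C8-N5 drops to a single bond, and N4-N5 rises to a double bond.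

B: So one new bond divides the five-membered ring into two small fused rings, one of three atoms and one of four. Where were the geometries found?

A: The saddle point and the minima on both sides were optimised at B3LYP-D3(BJ)/def2-SVP. Every other level is a single point on those geometries.

B: Then two things are open. How much does the barrier move when the level changes? And how high is it at each level?

A: A convention comes before any energy: unless something else is named, an energy here is an electronic energy at B3LYP-D3(BJ)/def2-SVP in the gas phase, and a barrier is counted from the minimum at the reactant end of the path.

B: Shifts, then. Start with the same level stripped of its dispersion term.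

A: The calculation gives a plain answer: going from B3LYP-D3(BJ)/def2-SVP to B3LYP/def2-SVP//B3LYP-D3(BJ)/def2-SVP, in electronic energy in the gas phase, moves the barrier, counted from the minimum at the reactant end of the path, by 0.1 kcal/mol, which counts as about the same.

B: Next the two levels with the other basis set.

A: For the one, going from B3LYP-D3(BJ)/def2-SVP to M06-2X/def2-TZVP//B3LYP-D3(BJ)/def2-SVP, in electronic energy in the gas phase, lowers the barrier, counted from the minimum at the reactant end of the path, by 1.2 kcal/mol.

B: And the other?

A: There, going from B3LYP-D3(BJ)/def2-SVP to ωB97M-V/def2-TZVP//B3LYP-D3(BJ)/def2-SVP, in electronic energy in the gas phase, lowers the barrier, counted from the minimum at the reactant end of the path, by 3.3 kcal/mol.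

B: Now the barriers themselves, in the same order.

A: By the calculation, with the saddle point and the minima on both sides kept as optimised at B3LYP-D3(BJ)/def2-SVP, the barrier in electronic energy above the minimum at the reactant end of the path in the gas phase comes to 107.6 kcal/mol at B3LYP-D3(BJ)/def2-SVP, 107.5 kcal/mol at B3LYP/def2-SVP, 106.5 kcal/mol at M06-2X/def2-TZVP and 104.3 kcal/mol at ωB97M-V/def2-TZVP.

B: What about the reaction energy between the two minima? Take the geometry's own level to begin.

A: The calculation gives a reaction energy of 94.4 kcal/mol in electronic energy between the minima at the two ends of the path at B3LYP-D3(BJ)/def2-SVP in the gas phase.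

B: With the dispersion term removed?

A: The single points give a reaction energy of 94.5 kcal/mol in electronic energy between the minima at the two ends of the path at B3LYP/def2-SVP//B3LYP-D3(BJ)/def2-SVP in the gas phase.

B: And the remaining two levels?

A: For the one, the calculation gives a reaction energy of 89.3 kcal/mol in electronic energy between the minima at the two ends of the path at M06-2X/def2-TZVP//B3LYP-D3(BJ)/def2-SVP in the gas phase.

B: The other closes the list.

A: The calculation gives a reaction energy of 87.3 kcal/mol in electronic energy between the minima at the two ends of the path at ωB97M-V/def2-TZVP//B3LYP-D3(BJ)/def2-SVP in the gas phase.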